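`C[N+:1]([B-:9](F)(F)[CH2:2][C:7](c1ccc(Br)cc1)=[CH2:5])=[CH2:4]>>C[N:1]([B:9](F)F)[CH2:4][CH2:5][C:7](c1ccc(Br)cc1)=[CH2:2]`

`C[N+:1]([B-:9](F)(F)[CH2:2][C:7](c1cccc(C#N)c1)=[CH2:5])=[CH2:4]>>C[N:1]([B:9](F)F)[CH2:4][CH2:5][C:7](c1cccc(C#N)c1)=[CH2:2]`

Each of the two reactions drawn here, read from left to right, is a transfer of the allyl group from boron to the imine carbon within the adduct of an allylborane with an imine, over a ring of six, giving an aminoborane.

What stays the same in both reactions is the whole reacting framework. In the 4-bromophenyl member and the 3-cyanophenyl member alike, N1 of the reactant bears a formal positive charge, a methyl group and a double bond to the methylene carbon C4. N1 is also bonded to B9, which bears a formal negative charge and two fluorines. B9 holds the methylene carbon C2, and C2 is joined to C7, which is doubly bonded to the methylene carbon C5. The bond C5-C4 forms and C2-B9 breaks. In the same step, C7-C2 rises to a double bond, C5-C7 drops to a single bond, and N1-C4 drops to a single bond.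

The one group that is changed is the aryl ring on C7: 4-bromophenyl in the 4-bromophenyl member, 3-cyanophenyl in the 3-cyanophenyl member. C7 is an atom of neither C5-C4 nor C2-B9, but it stands next to C5 on one side and next to C2 on the other. The bromine and the cyano group lie further off, para and meta respectively to the ring carbon bonded to C7.

Each product is an uncharged aminoborane. Its N1 carries the methyl group, B9 with two fluorines, and a chain of C4, C5 and C7, and the aryl ring stands on C7, which is doubly bonded to the methylene end C2.

Both kinds of energy are computed on one set of geometries, optimised at B3LYP-D3(BJ)/def2-SVP, with the harmonic frequencies from there; the level B3LYP-D3(BJ)/def2-SVP and the gas phase apply to every barrier here; a barrier means, for both members, the height above the reactant at its lowest located minimum; gaps of 1.0 kcal/mol or less are left uncalled; 298.15 K and 1 atm, ideal gas, are the conditions of the free energies. Each member's transition state is a boat; the chair paths are not compared here.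

The 4-bromophenyl member comes to a barrier of 11.8 kcal/mol in electronic energy, the 3-cyanophenyl member to one of 13.6 kcal/mol, a gap of 1.8 kcal/mol with the 4-bromophenyl member as the lower.

The 4-bromophenyl member's barrier stands at 14.2 kcal/mol and the 3-cyanophenyl member's at 14.8 kcal/mol in free energy, a gap of 0.6 kcal/mol: too close to call.

Going from electronic energy to free energy, the barrier of the 4-bromophenyl member moves by +2.4 kcal/mol, that of the 3-cyanophenyl member by +1.2 kcal/mol: the gap (the 3-cyanophenyl member's barrier less the 4-bromophenyl member's) goes from +1.8 kcal/mol to +0.6 kcal/mol and so moves by 1.2 kcal/mol.

Among 101 counted pairs that 97 reactions of the class form, barriers move by 1.6 kcal/mol in the median, gaps by 0.3 kcal/mol, each taken without its sign; in eight of ten pairs the gap moves by 0.7 kcal/mol at most; where the gap is called in electronic energy, in 71 pairs, the order holds in free energy in 64, turns in none and is too close to call in 7; the count takes in this pair too.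

Should a further pair of this class come up, the gap in free energy is usually found within 0.7 kcal/mol of the gap in electronic energy; a barrier by itself moves by 1.6 kcal/mol in the median, at least twice as far as a gap (0.3 kcal/mol); these numbers leave aside how near the harmonic treatment comes to the truth.

This pair's gap moves by 1.2 kcal/mol, beyond the allowance of 0.7 kcal/mol; the 4-bromophenyl member has the lower barrier in electronic energy; in free energy the two are too close to call.

How often such an estimate holds was counted on some computed cases of the class; for further cases it may hold less often.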